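`c1ccc([N-:4][N+:7]#[CH:1])cc1.CCC[C:9]#[N:2]`

What happens to this ring closure when the propyl group is swapped for a 1,3-dioxolan-2-yl group?

Start with what both reactions share. One partner is identical in each, `c1ccc([N-:4][N+:7]#[CH:1])cc1`: N4 carries the phenyl ring, N7 stands between N4 and C1, and C1 is the terminal carbon, triple-bonded to N7. The other partner always brings a triple bond between C9 and N2, as in `CCC[C:9]#[N:2]` and `C1COC([C:9]#[N:2])O1`. The step for the 1,3-dioxolan-2-yl member is drawn as `c1ccc([N-:4][N+:7]#[CH:1])cc1.C1COC([C:9]#[N:2])O1>>c1ccc(-[n:4]2[n:7][cH:1][n:2][c:9]2C2OCCO2)cc1`. In both members two bonds form, C1-N2 and N4-C9, and the reacting atoms make a ring of five atoms at the transition state.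

Only one group differs, and it sits directly on C9, an atom that gains a bond. What does this do to the barrier? Where in the transition state does a difference appear?

The setting, unless another is named: electronic energy, ωB97M-V/def2-TZVP//B3LYP-D3(BJ)/def2-SVP, the gas phase, with a barrier measured from the separated molecules. In the calculation, going from the propyl member to the 1,3-dioxolan-2-yl member lowers the barrier in electronic energy above the separated molecules at ωB97M-V/def2-TZVP//B3LYP-D3(BJ)/def2-SVP in the gas phase by 2.1 kcal/mol, from 8.3 kcal/mol to 6.2 kcal/mol.

Now the two transition states, where by bond order is meant the Wiberg bond order in the IAO basis, by charge the IAO charge, at B3LYP-D3(BJ)/def2-SVP. The group stands on C9, so begin with the bond that C9 is making. How long is N4-C9 in each member? Here, N4-C9 at the transition state of the propyl member, 2.43 Å, is longer than that bond at the transition state of the 1,3-dioxolan-2-yl member, 2.30 Å. Then take C1-N2, at the other end of the forming ring: C1-N2 at the transition state of the 1,3-dioxolan-2-yl member, 2.14 Å, is longer than that bond at the transition state of the propyl member, 2.05 Å. How evenly do the two bonds change? For one member the calculation finds that at the transition state of the 1,3-dioxolan-2-yl member, C1-N2 and N4-C9 are about equally far along. Along the whole path of each member, the transition state is early in both members.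

What charge sits on the atoms that meet? At the atom bearing the phenyl ring, the charge on N4 at the transition state of the 1,3-dioxolan-2-yl member, -0.22 e, is more positive than that at the transition state of the propyl member, -0.26 e. At the carbon bearing the changed group, the charge on C9 at the transition state of the 1,3-dioxolan-2-yl member, 0.11 e, is more negative than that at the transition state of the propyl member, 0.17 e. At the other pair of atoms, the two members are about the same in the charge on C1 and the charge on N2, all at the transition state.

Where does the step end? The product `c1ccc(-[n:4]2[n:7][cH:1][n:2][c:9]2C2OCCO2)cc1` holds a five-membered ring of N4, N7, C1, N2 and C9, and the propyl product holds the same ring. As computed, the reaction energy in electronic energy between the separate, relaxed molecules of the two sides at ωB97M-V/def2-TZVP//B3LYP-D3(BJ)/def2-SVP in the gas phase for the 1,3-dioxolan-2-yl member, -86.1 kcal/mol, is lower than that for the propyl member, -80.8 kcal/mol.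

Beside these energies stands a second pair of barriers, and in it the barrier in electronic energy above the separated molecules at B3LYP-D3(BJ)/def2-SVP in the gas phase for the 1,3-dioxolan-2-yl member, 2.4 kcal/mol, is lower than that for the propyl member, 5.3 kcal/mol.

Does the N4-C9 distance at the transition state go along with the barrier?

In this pair the lower barrier in electronic energy above the separated molecules at ωB97M-V/def2-TZVP//B3LYP-D3(BJ)/def2-SVP in the gas phase goes with the shorter N4-C9 distance at the transition state.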